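Bonds to make and break, with the labels as drawn: `CC(=O)c1ccc([N+:8]([CH-:3][CH:1]=[CH2:7])=[CH2:5])cc1>>CC(=O)c1ccc([N:8]2[CH:3]=[CH:1][CH2:7][CH2:5]2)cc1`. The step drawn here, read from left to right, is a 1,5-electrocyclisation of a C-vinyl azomethine ylide.

C5-C7 is the new bond, the one bond to make. Nothing is drawn as broken outright: N8-C5 drops to a single bond, C1-C7 drops to a single bond, and C3-C1 rises to a double bond.

Now the reactant, atom by atom. N8 carries the formal plus charge and has three neighbours: C5, C3 and a carbon of the benzene ring. C5 is a methylene end, double-bonded to N8. C3 carries the formal minus charge and one hydrogen, and is single-bonded to N8 and to C1. C1 carries one hydrogen and is double-bonded to C7, the other methylene end; C1 and C7 make up the vinyl group on C3. Read along the chain, the five atoms run C5, N8, C3, C1, C7, with the two methylene ends as the atoms that have to meet.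

Substituents, so I don't have to redraw this later: C5, C3, C1 and C7 bear hydrogens and nothing else, two each on C5 and C7. The one substituent on N8 is the benzene ring, and that ring carries an acetyl group para to nitrogen. Ring and acetyl group stay as drawn on both sides.

The product, `CC(=O)c1ccc([N:8]2[CH:3]=[CH:1][CH2:7][CH2:5]2)cc1`, is uncharged and has a new five-membered ring made of N8, C3, C1, C7 and C5. N8 keeps its benzene ring and now has three single bonds, C3 and C1 share the ring's double bond, and C5 and C7 are its two methylene groups.

Barriers from the reactant at its lowest located minimum, in electronic energy, in the gas phase, on geometries optimised at B3LYP-D3(BJ)/def2-SVP. The barrier of this step: 9.5 kcal/mol at B3LYP/def2-SVP; 8.5 kcal/mol at B3LYP-D3(BJ)/def2-SVP; the move, -1.0 kcal/mol. For that change the class's median is -0.5 kcal/mol over 93 steps computed alike; eight of ten lie between -1.0 kcal/mol and +0.1 kcal/mol; this step lies at the lower edge of that span. A small median move, -0.5 kcal/mol: what counts on a next step of this class computed alike is the allowance, 0.6 kcal/mol around the barrier at B3LYP/def2-SVP with the median added: it held in eight of ten or more of these steps. For this step too the sum came within the allowance: 9.0 kcal/mol, 0.5 kcal/mol from its barrier at B3LYP-D3(BJ)/def2-SVP; with nothing added the two barriers lie 1.0 kcal/mol apart; this step is one of the 93 steps counted.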